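`COC[CH2:5][OH:8].C/[N:9]=[CH:4]/c1ccoc1`

The carbon C5 of `COC[CH2:5][OH:8]` carries the hydroxyl oxygen O8, a hydrogen H5 and a methoxymethyl group, and O8 bears the hydrogen H8. In `C/[N:9]=[CH:4]/c1ccoc1` the carbon C4 bears a furan ring and is double-bonded to N9, which bears a methyl group. The reaction as drawn is `COC[CH2:5][OH:8].C/[N:9]=[CH:4]/c1ccoc1>>COC[CH:5]=[O:8].C[NH:9][CH2:4]c1ccoc1`. As drawn, from left to right, this step is an uncatalysed transfer of two hydrogens from an alcohol to an imine. Two bonds form, H5-C4 and H8-N9, and two break, H5-C5 and O8-H8. In the drawing C5-O8 rises to a double bond and C4-N9 drops to a single bond.

From these groups the forecaster reasoned that C5 would be a poor hydride donor with no strong push from the methoxymethyl group. It reasoned that the furan ring and the methyl group would make C4 somewhat less electrophilic. The forecaster expected the hydride transfer to be the demanding event. It reasoned that no catalyst would polarise either partner, so the barrier should be high. The forecaster thought that H5-C5 would begin to stretch before the new bond to C4 was substantially made, and it concluded that H5-C5 should change before H5-C4. It judged the overall reaction to be close to thermoneutral, which should place the transition state centrally. The forecaster assumed that the two transfers would be coupled through one cyclic saddle, so the path should run in a single stage.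

Here the level is B3LYP-D3(BJ)/def2-SVP in the gas phase, energies are told in electronic energy and a barrier is measured from the complex of the two partners, save where something else is named. By bond order is meant the Wiberg bond order in the IAO basis. For the atoms H5 and H8, once 1% of the stretch of the path in which the bonds change lies behind, the electronic energy at B3LYP-D3(BJ)/def2-SVP in the gas phase has come to 18.0 kcal/mol above the complex of the two partners; H5-C4 measures 1.86 Å (bond order 0.05), H8-N9 measures 1.59 Å (0.16), H5-C5 measures 1.10 Å (0.88), O8-H8 measures 1.00 Å (0.71).

Where does the transition state lie? The transition state lies at 42% of the stretch of the path in which the bonds change. How do the two bonds at H5 compare there? H5-C5 and H5-C4 are about equally far along at the transition state. How do the two bonds at H8 compare there? At the transition state, O8-H8 and H8-N9 are about equally far along. The blind forecast that the transition state would be central holds: judged by how far the bond changes have come at the transition state, 53% on average (under 40% early, over 60% late), the transition state is central; the per cent of the stretch says where it lies on the way, which is another measure.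

How high is the barrier? The calculation gives a 38.3 kcal/mol barrier at ωB97M-V/def2-TZVP//B3LYP-D3(BJ)/def2-SVP in the gas phase, in electronic energy, above the complex of the two partners. The path's own barrier comes to a 34.0 kcal/mol barrier at B3LYP-D3(BJ)/def2-SVP in the gas phase, in electronic energy, above the complex of the two partners. The blind forecast of 38.0 kcal/mol for the barrier in electronic energy above the complex of the two partners at B3LYP-D3(BJ)/def2-SVP in the gas phase came out 4.0 kcal/mol too high.

Do the bonds change together or one after the other? Along the path O8-H8 changes before H5-C5. Along the path H5-C4 lags behind H8-N9. At O8, O8-H8 is half changed at 32% of the stretch of the path in which the bonds change, and at C5, H5-C5 is half changed at 49% of that stretch. As to the form of the path, the blind forecast that the path would run in one stage holds: along the path the bonds change in one stage. On the two bonds at H5, the forecast that H5-C5 would change before H5-C4 along the path stays open: the calculation does not settle it.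

For the atoms H5 and H8 once more, once 95% of the stretch of the path in which the bonds change lies behind, the electronic energy at B3LYP-D3(BJ)/def2-SVP in the gas phase has come to 15.0 kcal/mol above the complex of the two partners; H5-C4 measures 1.13 Å (bond order 0.86), H8-N9 measures 1.02 Å (0.85), H5-C5 measures 1.95 Å (0.05), O8-H8 measures 1.80 Å (0.05). The path goes on beyond the point at 95% of that stretch: the energy there is still 8.0 kcal/mol above the minimum at the product end of the path. The step carries a reaction energy of 7.0 kcal/mol at B3LYP-D3(BJ)/def2-SVP in the gas phase, in electronic energy, between the minima at the two ends of the path.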